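The step under discussion is `C[C:4](/[CH:1]=[CH:8]/CC#N)=[N+:9]=[N-:6]>>C[C:4]1=[CH:1][C@@H:8](CC#N)[N:6]=[N:9]1`. On the left, C4 carries a methyl group, is joined to C1 and is bound to the diazo unit, in which N9 bears the formal positive charge and the terminal N6 the formal negative charge. N6 has no substituent. C1 is double-bonded to C8, and C8 bears a hydrogen and a cyanomethyl group. The two atoms that must meet are therefore the far alkene carbon and the terminal nitrogen. One bond forms: C8-N6. In the drawing, C1-C4 rises to a double bond, whereas C8-C1 drops to a single bond and C4-N9 drops to a single bond. The product on the right contains a five-membered ring made of three carbons and two nitrogens, and it carries no formal charges. As drawn, from left to right, this step is a 1,5-electrocyclisation of a vinyldiazo compound to a 3H-pyrazole.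

How high is the barrier to this ring closure, and how many numbers can be quoted for one saddle point? What happens to the value as the kind of energy changes, and what happens when the geometries stay fixed and the electronic method changes?

For the discussion that comes next, here the level is ωB97M-V/def2-TZVP//B3LYP-D3(BJ)/def2-SVP in the gas phase, energies are told in electronic energy and a barrier is measured from the reactant at its lowest located minimum, save where something else is named. The calculation places the saddle point at a 25.6 kcal/mol barrier at ωB97M-V/def2-TZVP//B3LYP-D3(BJ)/def2-SVP in the gas phase, in electronic energy, above the reactant at its lowest located minimum.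

Zero-point energy is the vibrational energy that a molecule retains even in its lowest vibrational state, and it belongs to minima and saddle points alike. With that term included, the step shows a 24.6 kcal/mol barrier at ωB97M-V/def2-TZVP//B3LYP-D3(BJ)/def2-SVP in the gas phase, in electronic energy with zero-point energy, above the reactant at its lowest located minimum. Next in the sequence stands a 24.0 kcal/mol barrier at ωB97M-V/def2-TZVP//B3LYP-D3(BJ)/def2-SVP in the gas phase, in enthalpy, above the reactant at its lowest located minimum. For comparison, at B3LYP-D3(BJ)/def2-SVP in the gas phase, enthalpy in place of electronic energy lowers the barrier, counted from the reactant at its lowest located minimum, by 1.6 kcal/mol. Free energy comes next, with a 25.3 kcal/mol barrier at ωB97M-V/def2-TZVP//B3LYP-D3(BJ)/def2-SVP in the gas phase, in free energy (harmonic, 1 atm), above the reactant at its lowest located minimum. Beside this value, at B3LYP-D3(BJ)/def2-SVP in the gas phase, free energy (harmonic, 1 atm) in place of electronic energy moves the barrier, counted from the reactant at its lowest located minimum, by 0.3 kcal/mol: the two values count as about the same. Turning to the low modes, the calculation reports a 25.2 kcal/mol barrier at ωB97M-V/def2-TZVP//B3LYP-D3(BJ)/def2-SVP in the gas phase, in free energy (low modes after Grimme, 1 atm), above the reactant at its lowest located minimum. Again for comparison, at B3LYP-D3(BJ)/def2-SVP in the gas phase, free energy (low modes after Grimme, 1 atm) in place of electronic energy moves the barrier, counted from the reactant at its lowest located minimum, by 0.4 kcal/mol: the two values count as about the same.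

The standard state is the remaining term. The harmonic treatment then shows a 25.3 kcal/mol barrier at ωB97M-V/def2-TZVP//B3LYP-D3(BJ)/def2-SVP in the gas phase, in free energy (harmonic, 1 M), above the reactant at its lowest located minimum. Alongside this value, at B3LYP-D3(BJ)/def2-SVP in the gas phase, free energy (harmonic, 1 M) in place of electronic energy moves the barrier, counted from the reactant at its lowest located minimum, by 0.3 kcal/mol: the two values count as about the same. The Grimme treatment shows a 25.2 kcal/mol barrier at ωB97M-V/def2-TZVP//B3LYP-D3(BJ)/def2-SVP in the gas phase, in free energy (low modes after Grimme, 1 M), above the reactant at its lowest located minimum. In the same way, at B3LYP-D3(BJ)/def2-SVP in the gas phase, free energy (low modes after Grimme, 1 M) in place of electronic energy moves the barrier, counted from the reactant at its lowest located minimum, by 0.4 kcal/mol: the two values count as about the same.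

The electronic method is the other thing that varies here. With the saddle point and the minima on both sides kept as optimised at B3LYP-D3(BJ)/def2-SVP, the barrier in electronic energy above the reactant at its lowest located minimum in the gas phase comes to 25.8 kcal/mol at B3LYP-D3(BJ)/def2-SVP, 24.7 kcal/mol at B3LYP/6-31G(d), 26.3 kcal/mol at ωB97X-D/6-311+G(d,p), 27.4 kcal/mol at ωB97X-D/def2-TZVP and 25.6 kcal/mol at ωB97M-V/def2-TZVP. Taking each in turn, with B3LYP-D3(BJ)/def2-SVP as the reference, B3LYP/6-31G(d)//B3LYP-D3(BJ)/def2-SVP gives a barrier, counted from the reactant at its lowest located minimum, that is 1.1 kcal/mol lower, in electronic energy in the gas phase. Similarly placed, with B3LYP-D3(BJ)/def2-SVP as the reference, ωB97X-D/6-311+G(d,p)//B3LYP-D3(BJ)/def2-SVP moves the barrier, counted from the reactant at its lowest located minimum, by no more than 0.5 kcal/mol, in electronic energy in the gas phase: the two values count as about the same. Finally, with B3LYP-D3(BJ)/def2-SVP as the reference, ωB97X-D/def2-TZVP//B3LYP-D3(BJ)/def2-SVP gives a barrier, counted from the reactant at its lowest located minimum, that is 1.6 kcal/mol higher, in electronic energy in the gas phase.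

What remains is where the step leads. The step shows a -9.0 kcal/mol reaction energy at B3LYP-D3(BJ)/def2-SVP in the gas phase, in electronic energy, between the minima at the two ends of the path. The step has a -17.2 kcal/mol reaction energy at ωB97M-V/def2-TZVP//B3LYP-D3(BJ)/def2-SVP in the gas phase, in electronic energy, between the minima at the two ends of the path.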